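`C/[CH:5]=[CH:6]/CC#N.N#Cc1ccc([C:2](=[O:1])[O:7][OH:10])cc1>>C[C@H:5]1[C@H:6](CC#N)[O:10]1.N#Cc1ccc([C:2]([OH:1])=[O:7])cc1`

`C/[CH:5]=[CH:6]/CC#N.Clc1ccc([C:2](=[O:1])[O:7][OH:10])cc1>>C[C@@H:5]1[C@@H:6](CC#N)[O:10]1.Clc1ccc([C:2]([OH:1])=[O:7])cc1`

Read from left to right, both reactions drawn here are of one class: each is an epoxidation of an alkene by a peracid (the Prilezhaev reaction).

A single group separates the two reactions: the 4-cyanophenyl member has a cyano group on the aromatic ring of its peracid, and the 4-chlorophenyl member has a chlorine atom in that place. In each member this substituent stands para to the ring carbon that carries C2, the carbonyl carbon of the peracid. No atom that gains or loses a bond carries it, and no atom next to such an atom does either. The reactants are otherwise alike. In the alkene, C5 and C6 are joined by the double bond; C5 bears a methyl group and C6 a cyanomethyl group, whose own cyano group takes no part in the bond changes. In the peracid, C2 is double-bonded to O1 and single-bonded to O7, and O7 is joined to O10, which carries H10. O10 is the oxygen transferred to the alkene: C5-O10 and C6-O10 form, O10-O7 breaks, and C5-C6 drops to a single bond. H10 is handed from O10 to O1: O10-H10 breaks and H10-O1 forms. C2-O1 drops to a single bond, and O7-C2 rises to a double bond. The products in each member are an epoxide, a three-membered ring of C5, C6 and O10 that keeps the methyl and cyanomethyl groups, and a carboxylic acid, in which C2 carries the doubly bonded O7 and the hydroxyl oxygen O1 with the former H10, and whose aromatic ring keeps its para substituent.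

Both levels use one set of geometries, optimised at B3LYP-D3(BJ)/def2-SVP; both members' barriers are counted from the separated molecules; no lower barrier is named where the two lie within 1.0 kcal/mol; all barriers here are electronic energies in the gas phase.

At M06-2X/def2-TZVP the calculation gives 25.9 kcal/mol for the 4-cyanophenyl member and 27.0 kcal/mol for the 4-chlorophenyl member; the gap is 1.1 kcal/mol, and the lower barrier is the 4-cyanophenyl member's.

At ωB97M-V/def2-TZVP, the 4-cyanophenyl member has a barrier of 21.6 kcal/mol and the 4-chlorophenyl member one of 22.6 kcal/mol, a gap of 1.0 kcal/mol: too close to call.

From M06-2X/def2-TZVP to ωB97M-V/def2-TZVP the 4-cyanophenyl member's barrier moves by -4.3 kcal/mol and the 4-chlorophenyl member's by -4.4 kcal/mol; the gap between the two, counted as the 4-chlorophenyl member's barrier less the 4-cyanophenyl member's, changes from +1.1 kcal/mol to +1.0 kcal/mol, by 0.1 kcal/mol.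

Taking the counted pairs of the class together, 570 pairs of 412 reactions, 4.1 kcal/mol is the median size of a barrier's move and 0.2 kcal/mol that of a gap's; eight of ten gaps move by 0.5 kcal/mol or less; 443 of the pairs have a gap that is called at M06-2X/def2-TZVP: at ωB97M-V/def2-TZVP the order is kept in 422 of these, turned round in none and too close to call in 21; this pair is among those counted.

If a further pair of this class is in question, what the gap is at M06-2X/def2-TZVP serves as the estimate at ωB97M-V/def2-TZVP, and eight of ten stay within 0.5 kcal/mol of that; against a gap's 0.2 kcal/mol, a barrier's own median move is 4.1 kcal/mol: twice as much or more; how true either level is lies outside these numbers.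

This pair's own move of the gap, 0.1 kcal/mol, lies within the 0.5 kcal/mol that covers eight cases of ten; the pair's order, called at M06-2X/def2-TZVP, comes too close to call at ωB97M-V/def2-TZVP.

How often such an estimate holds was counted on some computed cases of the class; for further cases it may hold less often.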